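I start from the drawing: `CC[C:3]1=[CH:6][N:4](C)[C:7](=[O:2])[C:9]1=O>>CC[C:3](/[CH:6]=[N:4]/C)=[C:9]=O.[C-:7]#[O+:2]`. As drawn, from left to right, this step is a loss of carbon monoxide from a pyrrole-2,3-dione to an imidoylketene. The forecaster pictured C7 leaving with O2 in a single uneven step.

I read the drawing for myself and commit to it. The reactant holds one five-membered ring. C7 carries O2 and is bonded to N4 and to C9. C9 carries a second carbonyl oxygen. C3 bears the ethyl group and N4 bears the methyl group. In the reactant C3 and C6 share a double bond. Two bonds must break: N4-C7 and C7-C9. Carbon monoxide is the small product, and C7-O2 rises from a double bond to a triple bond. The other product keeps both alkyl groups and has no ring. Its open chain runs C9, C3, C6, N4. In that chain C3 and C9 share a double bond, C3 and C6 share a single bond, and C6 and N4 share a double bond.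

Now I follow the forecaster through those two bonds. The forecaster reasoned that a bond between two carbonyl carbons should be weak. It expected C7-C9 to stretch furthest. The forecaster judged that N4-C7 has amide character and should resist cleavage. It expected N4-C7 to be stretched only slightly beyond a normal amide bond at the transition state. The forecaster reasoned that the product should be a high-energy cumulene and the step uphill. It expected the transition state to be central overall. It guessed a figure for the barrier as well.

I leave the drawing and turn to the calculation. It locates a saddle point with a single imaginary frequency of 209i cm-1. Along the path the bonds change in one stage. How long are the two breaking bonds up there? I want each one by itself. I take N4-C7 to begin. The bond sets out with N4-C7 measuring 1.39 Å at the reactant end of the path. The optimised structure has N4-C7 measuring 2.12 Å at the transition state. The forecast of 1.60 Å for N4-C7 proved 0.52 Å too short.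

Now the ring bond to the ketone carbon. It opens with C7-C9 measuring 1.57 Å at the reactant end of the path. Then comes C7-C9 measuring 2.21 Å at the transition state. On this bond, the forecast of 2.05 Å for C7-C9 proved 0.16 Å too short.

What does the motion at the saddle point do to these two bonds? Of the stretching of the two breaking bonds in the imaginary mode, N4-C7 makes up 43%, and of the stretching of the two breaking bonds in the imaginary mode, C7-C9 makes up 57%.

I want bond orders next. The bond orders are of Wiberg's kind, in the IAO basis and the charges are IAO charges, at B3LYP-D3(BJ)/def2-SVP. Which bonds carry the rest of the change? I look at the leaving fragment. It has a bond order of 2.34 for C7-O2 at the transition state. The chain carries a bond order of 1.73 for N4-C6, a bond order of 1.48 for C9-C3 and a bond order of 1.17 for C3-C6.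

Now the charges, each beside its start. The path takes me from -0.16 e on N4 at the reactant end of the path to -0.23 e on N4 at the transition state. For the leaving carbon I read 0.37 e on C7 at the reactant end of the path and then 0.20 e on C7 at the transition state. At the ketene carbon the pair is 0.30 e on C9 at the reactant end of the path and 0.42 e on C9 at the transition state.

Back to the two breaking bonds. The bond order of N4-C7 at the transition state, 0.30, and that of C7-C9, 0.28, are about the same. For the progress of each bond, N4-C7 stands at 76% of its change in bond order at the transition state, and C7-C9 stands at 68% of its change in bond order. On average the two breaking bonds stand at 72% of their change in bond order. The same structure has a synchronicity of 0.94 at the transition state. Where on the path does that put the saddle point? The blind forecast that the transition state would be central does not hold: the transition state is late.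

Only the energy is left. Unless something else is named, barriers are counted from the reactant at its lowest located minimum and given in electronic energy with zero-point energy, in the gas phase, at ωB97M-V/def2-TZVP//B3LYP-D3(BJ)/def2-SVP. I take the two ends of the step before the top. The two sides differ by a reaction energy of 24.6 kcal/mol between the separate, relaxed molecules of the two sides, in electronic energy with zero-point energy at ωB97M-V/def2-TZVP//B3LYP-D3(BJ)/def2-SVP in the gas phase. Then I reach the top of the climb. One set of structures, the saddle point and the minima on both sides as optimised at B3LYP-D3(BJ)/def2-SVP, gives a barrier in electronic energy with zero-point energy above the reactant at its lowest located minimum in the gas phase of 42.6 kcal/mol at B3LYP-D3(BJ)/def2-SVP, 39.8 kcal/mol at B3LYP/6-31G(d), 41.0 kcal/mol at M06-2X/def2-TZVP, 44.4 kcal/mol at ωB97X-D/6-311+G(d,p) and 41.3 kcal/mol at ωB97M-V/def2-TZVP. The blind forecast of 33.0 kcal/mol for the barrier in electronic energy with zero-point energy above the reactant at its lowest located minimum at ωB97M-V/def2-TZVP//B3LYP-D3(BJ)/def2-SVP in the gas phase proved 8.3 kcal/mol too low.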